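`CC(=O)[C:6]#[N+:5][N-:8]C.CN(C)C(=O)[C:2]#[CH:1]`

An acetyl group sits on C6 and a methyl group on N8 of the charged reactant, while a dimethylamide group sits on C2 of the alkyne, whose other triple-bonded carbon, C1, bears a hydrogen: `CC(=O)[C:6]#[N+:5][N-:8]C.CN(C)C(=O)[C:2]#[CH:1]>>CC(=O)[c:6]1[n:5][n:8](C)[cH:1][c:2]1C(=O)N(C)C`. The charged reactant holds a chain of three reacting atoms, C6, N5 and N8. In this chain C6 is triple-bonded to N5, and N5 is singly bonded to N8, with a formal positive charge on N5 and a formal negative charge on N8. The alkyne is an amide whose carbonyl carbon is attached directly to its triple bond, C2-C1. The ends of the chain meet the ends of the alkyne. C6-C2 forms between the carbon bearing the acetyl group and the carbon bearing the amide group, and N8-C1 forms in the same step between the nitrogen bearing the methyl group and the carbon bearing the hydrogen. C6-N5 drops to a double bond, and C2-C1 drops to a double bond. The new ring of the product has five atoms, and the formal charges on N5 and N8 are gone. Of this reaction's class 33 reactions are computed by us and summarised on a card (the numbers of one class's reactions, counted together); each is, as drawn, a 1,3-dipolar cycloaddition of a nitrile imine to an alkyne; without exception they pair a nitrile imine with a terminal alkyne; the card takes, of each reaction, the path that bonds the substituted carbon of the alkyne to the carbon end of the dipole; their size: 10 to 15 non-hydrogen atoms in all. Measured from the separated molecules, every barrier here is an electronic energy at ωB97M-V/def2-TZVP//B3LYP-D3(BJ)/def2-SVP in the gas phase. Half of the card's barriers lie under 5.5 kcal/mol, half over it; the middle eight tenths reach from 1.5 kcal/mol to 9.4 kcal/mol. The card checks itself: one member is left out and estimated by the median of the rest, and so each in turn; the mean miss is 2.3 kcal/mol, and for 52% of the members the estimate comes within two kcal/mol. Estimated from the other members alone, this reaction's barrier is 5.7 kcal/mol. This reaction's own calculation finds a barrier of 2.9 kcal/mol. That lies inside the span of the card's middle eight tenths. The estimate stands 2.8 kcal/mol too high, which is about as large as the 2.3 kcal/mol that the card errs by on the mean. At the saddle point, C6-C2 measures 2.32 Å to 2.47 Å in eight of ten of the card's reactions, 2.36 Å by the card's estimate and 2.33 Å in the calculation; N8-C1 measures 2.28 Å to 2.45 Å in eight of ten of the card's reactions, 2.38 Å by the card's estimate and 2.36 Å in the calculation.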